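`O(C[CH:9]=[CH2:1])c1c(c2Oc3c(cc(c(C)c3OC(c2c[c:2]1)=O)OC)C(=O)O)C=O`

At what separation of C1 and C2 does this ring closure have its transition state, and how high does that transition state stand? The step as drawn is `O(C[CH:9]=[CH2:1])c1c(c2Oc3c(cc(c(C)c3OC(c2c[c:2]1)=O)OC)C(=O)O)C=O>>Cc1c2c(Oc3c(c[c:2]4[CH2:1][CH:9]COc4c3C=O)C(=O)O2)c(C(=O)O)cc1OC`. Read left to right, the step is a six-membered ring closure by an aryl radical onto an allyl group. In the reactant, C2 is the ring carbon with the open valence, and its neighbour on the ring carries the ether oxygen of the allyl group. The carbon on the far side of that oxygen-bearing carbon holds an aldehyde group; what that group contributes is a question the structures leave open. The allyl group offers two alkene carbons: C9, bonded to the methylene next to oxygen, and the terminal C1. As drawn, C1-C2 forms and C1-C9 becomes single, and the open valence sits on C9 in the product. Two questions arise from this drawing. How far apart are C1 and C2 in the transition structure, and how long is C1-C9 there? The optimised structure has C1-C2 at 2.32 Å in the transition state, with C1-C9 at 1.35 Å at the saddle point. Beside these stands C1-C9 at 1.32 Å at the path's start. The closed ring carries C1-C2 of length 1.51 Å at the end of the path and C1-C9 at 1.48 Å at the product end. What does reaching that geometry cost in energy? Both energies and geometries are those of a neural network potential named OrbMol v2. Here, values are gas-phase free energy (298 K, 1 atm, low modes treated after Grimme), measured from the path's first minimum. The computation gives a barrier of 6.3 kcal/mol. And where does the step finish? Its balance is a reaction energy of -37.1 kcal/mol between the two end minima. The path began from one initial conformer. The potential aims to copy ωB97M-V/def2-TZVPD.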